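I start from the drawn reaction: `C(C)CCCC[C@@H:8]1OC(=O)N(C1)c1cc(F)ccc1.c1cc2c(cc1)C(=O)[N:6]([O:1])C2=O>>Fc1cccc(N2C(O[C:8](C2)CCCCCC)=O)c1.c1cccc2C(=O)[N:6](C(c12)=O)[OH:1]`

The substrate is a cyclic carbamate with a five-membered ring. A fluorinated phenyl ring sits on its nitrogen. C8 carries a hexyl chain, H8 and the ring oxygen. The phthalimide oxyl has its radical oxygen O1 on N6. On the right, H8-O1 forms and C8-H8 breaks.

Read left to right, the step is a hydrogen atom transfer to the phthalimide N-oxyl radical.

I take the forecast next. The forecaster saw the drawings, the changing bonds, the method and what was asked, but no number. The forecaster judged the phthalimide oxyl to be an electrophilic oxygen radical. The forecaster pictured H8 moving roughly in line between C8 and O1. It reasoned that H8-O1 would be rather weak because the radical would be stabilised over nitrogen and oxygen. It thought that the two acyl groups would reduce this stabilisation. It reasoned that the ring oxygen and alkyl substitution would weaken C8-H8. It argued that this oxygen would donate less than an ether oxygen because it would share its lone pair with the carbamate carbonyl. It thought that the electron-poor aryl carbamate would reduce the polar stabilisation of the transition state. The forecaster expected the step to be uphill. The transition state should then be slightly late, with H8 somewhat past the midpoint. It expected H8-O1 to be the shorter of the two distances there. The forecaster reasoned that contacts between the phthalimide and the aryl carbamate would be partly lost at the constrained transition state. That loss should raise the barrier. The forecaster concluded with one value for the barrier and one length for each of the two bonds.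

Now I turn to the calculation. Gas-phase electronic energy is meant, counted from the complex of both partners. The structures and energies come from a neural network potential, OrbMol v2. The potential imitates ωB97M-V/def2-TZVPD. The electronic energies were corrected by a small network trained on related steps at the potential's target DFT level.

I want the height of the step now. The calculation finds a 23.9 kcal/mol barrier. The blind guess of 16.0 kcal/mol for the barrier lies 7.9 kcal/mol under the calculated value. One conformer and arrangement of the partners was followed, and a lower one may exist.

I take the forming bond now. The optimised structures show an H8-O1 length of 0.97 Å in the path's last minimum and H8-O1 measuring 1.20 Å at the saddle. On this distance, the guess of 1.20 Å for H8-O1 is exactly the calculated value.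

The breaking bond remains. Here the computed structures have C8-H8 at 1.09 Å at the path's reactant end and C8-H8 measuring 1.34 Å at the saddle point. The guess of 1.31 Å for C8-H8 is 0.03 Å shorter than the calculated value. Zero-point energy is missing from the electronic energies, and a hydrogen moves in this step.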